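Let us put the step on the board: `CC(=O)[CH:2]=[N+:3]=[N-:8].CCC(=O)[C:4](C)=[CH2:5]>>CCC(=O)[C@:4]1(C)[N:8]=[N:3][C@H:2](C(C)=O)[CH2:5]1`.

The forecaster's first thought was that C2 would carry the nucleophilic character of the diazo unit and that N8 would be its electrophilic end. The step drawn here, read from left to right, is a 1,3-dipolar cycloaddition of a diazo compound to an alkene. Partner A is `CC(=O)[CH:2]=[N+:3]=[N-:8]`, which bears C2, N3 and N8, and partner B is `[CH2:5]=[C:4](C)C(=O)CC`, which bears C4 and C5. Let us read the drawing before anything else. C2 bears a hydrogen and the acetyl group, C4 bears a methyl group and the ketone group, and C5 is a terminal methylene. The bonds C2-C5 and N8-C4 form, which closes a ring of five atoms: C2, N3, N8, C4 and C5. In the drawn product the C5-C4 double bond drops to a single bond, the C2-N3 double bond drops to a single bond, and N3 and N8 stand joined by a double bond.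

Now back to the forecaster's line of thought. The forecaster reasoned that the ketone group conjugated to C4 would pull electron density away from C5. That should make C5 the natural site for attack by C2. The forecaster expected C4 to end up quaternary, so N8 would approach it reluctantly. The forecaster pictured the C2-C5 contact as the shorter one at the transition state and the N8-C4 contact as the longer one. The forecaster reasoned that pi bonds would give way to new single bonds and that the step would be strongly exergonic, so the transition state should sit on the early side of the path. For the barrier, the forecaster argued that the acetyl group on C2 would dampen the nucleophilicity of the dipole. It reasoned that the double substitution at C4 would add further cost at the quaternary centre. It reasoned that the entropy lost on combining two molecules would add to the electronic barrier.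

With that on the board, we turn to the calculation and take the geometry before any energy. The calculation locates the saddle point with a single imaginary frequency of 443i cm-1. Along the path the bonds change in one stage. Let us see how the motion at the top divides: C2-C5 makes up 69% of the stretching of the two forming bonds in the imaginary mode, and N8-C4 makes up 31% of the stretching of the two forming bonds in the imaginary mode.

We measure the carbon-carbon contact in the optimised structure and find a C2-C5 distance of 2.12 Å at the transition state. The forecast of 2.20 Å for C2-C5 came out 0.08 Å too long, which counts as a hit. Across the ring, the contact from nitrogen to carbon comes to an N8-C4 distance of 2.36 Å. The forecast of 2.65 Å for N8-C4 came out 0.29 Å too long. For scale, the path ends with a C2-C5 distance of 1.55 Å at the product end of the path and an N8-C4 distance of 1.51 Å.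

Distances are one ruler, and we want a second one, so we fix a convention on the corner of the board: the bond orders are of Wiberg's kind, in the IAO basis and the charges are IAO charges, at B3LYP-D3(BJ)/def2-SVP. How do the forming bonds stand at the top? We read a bond order of 0.42 for C2-C5 at the transition state and a bond order of 0.24 for N8-C4. On the old framework we read a bond order of 1.22 for C2-N3, a bond order of 1.46 for C5-C4 and a bond order of 2.31 for N3-N8. How much charge has crossed between the molecules at this point? Here partner A has given up 0.10 e of charge at the transition state, and partner B has taken up 0.10 e of charge at the transition state.

Now we place the saddle point along the path. C2-C5 stands at 43% of its change in bond order at the transition state, and N8-C4 stands at 26% of its change in bond order. As a pair, the forming bonds show a synchronicity of 0.75 at the transition state. On average the two forming bonds stand at 34% of their change in bond order at the transition state. The blind forecast that the transition state would be early holds: the transition state is early.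

That leaves the energy, the one thing we have kept off the board so far. The level is ωB97M-V/def2-TZVP//B3LYP-D3(BJ)/def2-SVP in the gas phase, the energies are given in free energy (harmonic, 1 atm) and a barrier is counted from the separated molecules, unless something else is named. Overall the step delivers a -14.4 kcal/mol reaction energy in free energy (harmonic, 1 atm) between the separate, relaxed molecules of the two sides at ωB97M-V/def2-TZVP//B3LYP-D3(BJ)/def2-SVP in the gas phase. The climb to the saddle point comes out as a barrier that comes to 28.0 kcal/mol in free energy (harmonic, 1 atm) above the separated molecules at ωB97M-V/def2-TZVP//B3LYP-D3(BJ)/def2-SVP in the gas phase. The blind forecast of 30.0 kcal/mol for the barrier in free energy (harmonic, 1 atm) above the separated molecules at ωB97M-V/def2-TZVP//B3LYP-D3(BJ)/def2-SVP in the gas phase came out 2.0 kcal/mol too high, which counts as a hit.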